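The bonds to make and break in `COC(=O)c1ccc(/[CH:8]=[CH:9]/[CH2:6][SiH3:2])cc1>>COC(=O)c1ccc([C@H:8]([CH:9]=[CH2:6])[SiH3:2])cc1`: Si2-C8 forms and Si2-C6 breaks. So the silyl group starts on C6, the methylene end of the chain, and ends up on C8, the carbon that carries the ring with the ester group. In the same step C9-C8 drops to a single bond and C6-C9 rises to a double bond, which leaves a vinyl group on C8. The step drawn here, read from left to right, is a 1,3-silyl shift of an allylsilane.

The saddle point and the minima on both sides were optimised at B3LYP-D3(BJ)/def2-SVP in the gas phase. Those structures stay as they are for everything below, and every other level is a single point on them. Open questions for these notes: how high is the barrier at that level, what do the other levels give for this same saddle point, and what reaction energy comes with each? How far does each barrier then sit from the first one?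

Convention first: energies are given in electronic energy at B3LYP-D3(BJ)/def2-SVP in the gas phase, unless something else is named, and a barrier is counted from the reactant at its lowest located minimum. For the saddle point over the reactant, the calculation gives a barrier in electronic energy above the reactant at its lowest located minimum at B3LYP-D3(BJ)/def2-SVP in the gas phase that comes to 47.2 kcal/mol. First variation: the dispersion term comes off and the basis set stays. That single point has a barrier in electronic energy above the reactant at its lowest located minimum at B3LYP/def2-SVP//B3LYP-D3(BJ)/def2-SVP in the gas phase that comes to 49.5 kcal/mol. Second variation: the dispersion term stays and the basis set changes. Here the number is a barrier in electronic energy above the reactant at its lowest located minimum at B3LYP-D3(BJ)/6-31G(d)//B3LYP-D3(BJ)/def2-SVP in the gas phase that comes to 47.4 kcal/mol. Third variation: another functional and another basis set. This single point has a barrier in electronic energy above the reactant at its lowest located minimum at ωB97X-D/def2-TZVP//B3LYP-D3(BJ)/def2-SVP in the gas phase that comes to 47.5 kcal/mol.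

Now the two ends of the path, in the same order of levels. The starting level has a 6.5 kcal/mol reaction energy in electronic energy between the separate, relaxed molecules of the two sides at B3LYP-D3(BJ)/def2-SVP in the gas phase. With the dispersion term off, the entry is an 8.8 kcal/mol reaction energy in electronic energy between the separate, relaxed molecules of the two sides at B3LYP/def2-SVP//B3LYP-D3(BJ)/def2-SVP in the gas phase. The second variation has a 6.5 kcal/mol reaction energy in electronic energy between the separate, relaxed molecules of the two sides at B3LYP-D3(BJ)/6-31G(d)//B3LYP-D3(BJ)/def2-SVP in the gas phase. The third has a 5.3 kcal/mol reaction energy in electronic energy between the separate, relaxed molecules of the two sides at ωB97X-D/def2-TZVP//B3LYP-D3(BJ)/def2-SVP in the gas phase.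

Back to the barrier, each variation held against the level of the structures. For the dispersion term, at B3LYP-D3(BJ)/def2-SVP, in electronic energy, the D3(BJ) dispersion term lowers the barrier, counted from the reactant at its lowest located minimum, by 2.2 kcal/mol. For the change of basis set, going from B3LYP-D3(BJ)/def2-SVP to B3LYP-D3(BJ)/6-31G(d)//B3LYP-D3(BJ)/def2-SVP, in electronic energy in the gas phase, moves the barrier, counted from the reactant at its lowest located minimum, by 0.2 kcal/mol, which counts as about the same. For the third variation, going from B3LYP-D3(BJ)/def2-SVP to ωB97X-D/def2-TZVP//B3LYP-D3(BJ)/def2-SVP, in electronic energy in the gas phase, moves the barrier, counted from the reactant at its lowest located minimum, by 0.2 kcal/mol, which counts as about the same.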